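The groups at the reacting atoms can be read from the drawing of the step: `CC(C)[C:8]([C-:9](C(F)(F)F)[N+:2](C)=[CH2:5])=[O:7]>>CC(C)[C:8]1=[C:9](C(F)(F)F)[N:2](C)[CH2:5][O:7]1`. As drawn, from left to right, this step is a ring closure of an acyl azomethine ylide to a 4-oxazoline.

The reactant, `CC(C)[C:8]([C-:9](C(F)(F)F)[N+:2](C)=[CH2:5])=[O:7]`, is one open-chain molecule with two formal charges, plus on N2 and minus on C9. N2 bears a methyl group and is double-bonded to C5, a methylene end with two hydrogens. C9 bears a trifluoromethyl group and is singly bonded to the carbonyl carbon C8. C8 bears an isopropyl group and is double-bonded to the oxygen O7. The product, `CC(C)[C:8]1=[C:9](C(F)(F)F)[N:2](C)[CH2:5][O:7]1`, is again one molecule, and it has no formal charges. It contains a five-membered ring with one nitrogen and one oxygen. Read around the ring, the atoms are O7, C5, N2, C9 and C8. The new bond on the product side is C5-O7, which forms between the methylene end and the carbonyl oxygen and closes the ring. No pair of atoms bonded in the reactant comes apart, but what is gone is the double bonding in two places: N2-C5 drops to a single bond, and C8-O7 drops to a single bond. C9-C8 rises to a double bond, which places the one carbon-carbon double bond of the ring between the carbon bearing the trifluoromethyl group and the carbon bearing the isopropyl group.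

Each reaction energy is the difference between the reactant and the product, each at its lowest located minimum: what the product side has, less what the reactant side has; everything here is at B3LYP-D3(BJ)/def2-SVP in the gas phase, the geometries and harmonic frequencies too; in this class one molecule becomes another; each species counts as an ideal gas at 1 atm, 298.15 K; what is called the entropy term is minus the temperature times the change of entropy: plus where entropy is lost, minus where it is gained. This step's reaction energy is -10.9 kcal/mol in electronic energy and -9.9 kcal/mol in free energy: a correction of +1.0 kcal/mol. By itself the entropy term is +0.1 kcal/mol: no molecule is gained or lost, so almost none of the free motion becomes vibration, or vibration free motion; beside the entropy term stands +0.9 kcal/mol of zero-point energy and thermal enthalpy. Class aside, over 17,607 computed steps in which one molecule becomes another, none larger than 26 non-hydrogen atoms, the median of the corrections is +0.1 kcal/mol and four in five fall between -1.6 kcal/mol and +3.1 kcal/mol; for a step whose class is not counted, that gives the rule by the count of molecules: the electronic reaction energy as it stands, margin 3.0 kcal/mol. In this one class 55 steps are counted: median correction +1.3 kcal/mol, four fifths of them between +0.8 kcal/mol and +1.8 kcal/mol; this step's own correction lies inside that range. With the class known, add 1.3 kcal/mol to a further step's electronic reaction energy to get the one in free energy, with a margin of 0.5 kcal/mol, that range's farthest reach from its median, which covers at least four in five of the counted steps; neither margin says how accurate a reaction energy is at this level: each measures the spread of the correction. Worked on this step, the rule by the count of molecules keeps -10.9 kcal/mol; the calculation has -9.9 kcal/mol; the two lie 1.0 kcal/mol apart, inside the count's margin of 3.0 kcal/mol. By the class's median, -10.9 kcal/mol plus 1.3 kcal/mol, the estimate for this step is -9.6 kcal/mol: a gap of 0.3 kcal/mol to the computed -9.9 kcal/mol, inside the class's margin of 0.5 kcal/mol; of the two the class's rule lands nearer.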